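How far have the bonds come at the transition state when this nitro-bearing ring loses sulfur dioxide, and how high is the barrier?

On seeing the structures, the forecaster thought that this should be a cheletropic extrusion, the reverse of a diene adding to sulfur dioxide. Let us look at what it was looking at. The ring of `C[C:9]1=[C:7]([N+](=O)[O-])[CH2:3][S:6](=O)(=O)[CH2:8]1` is five-membered. S6 carries two oxygens and is bonded to the methylene carbons C3 and C8. The ring double bond joins C7 and C9, with the nitro group on C7 and the methyl group on C9. Two bonds break, C3-S6 and C8-S6. In the drawn diene `[CH2:8]=[C:9](C)[C:7](=[CH2:3])[N+](=O)[O-]`, C3-C7 and C9-C8 are double bonds and C7-C9 is a single bond, and the other product is `O=S=O`.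

Now follow the forecaster's reasoning step by step. It reasoned that both carbon-sulfur bonds should lengthen in the same transition state. The forecaster thought that their electrons would flow into the new double bonds of the diene. The forecaster argued that the nitro group would conjugate with the emerging diene and stabilise the product. It expected a lesser help for the transition state, where diene character should already be developing. The forecaster concluded that the barrier should lie somewhat under that of the unsubstituted ring.

For the geometry, both breaking bonds were expected to stretch beyond a normal carbon-sulfur length. The forecaster reasoned that C3-S6 should run slightly ahead of C8-S6, since C3 stands next to the nitro-bearing C7. The forecaster judged the loss of sulfur dioxide to be strongly favoured by entropy and the product to be stabilised. It concluded that the transition state should be early.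

That is all one can reason from the drawing, so let us turn to the calculation and take one question at a time. We begin with the ring before anything has happened, which has a C3-S6 distance of 1.84 Å at the reactant end of the path and a C8-S6 distance of 1.84 Å. Next comes the saddle point of the extrusion, with a single imaginary frequency of 321i cm-1. Look at the motion in that mode: of the stretching of the two breaking bonds in the imaginary mode, C3-S6 makes up 48%, and of the stretching of the two breaking bonds in the imaginary mode, C8-S6 makes up 52%.

Now take the two bonds to sulfur one at a time. For the bond to C3, the optimised structure has a C3-S6 distance of 2.37 Å at the transition state. The forecast of 2.32 Å for C3-S6 came out 0.05 Å too short, which counts as a hit. For the bond to C8, the same structure has a C8-S6 distance of 2.30 Å. The forecast of 2.26 Å for C8-S6 came out 0.04 Å too short, which counts as a hit. Set side by side, C8-S6 at the transition state, 2.30 Å, is shorter than C3-S6, 2.37 Å.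

Lengths are one measure, and electrons give us another. By bond order is meant the Wiberg bond order in the IAO basis, by charge the IAO charge, at B3LYP-D3(BJ)/def2-SVP. In these terms the two bonds to sulfur show a C3-S6 bond order of 0.31 at the transition state and a C8-S6 bond order of 0.34. The carbon chain of the emerging diene shows a C3-C7 bond order of 1.40, a C9-C8 bond order of 1.38 and a C7-C9 bond order of 1.37.

The charges are best read in pairs, the same atom at both points. Sulfur goes with a charge of 1.93 e on S6 at the reactant end of the path and a charge of 1.52 e on S6 at the transition state. The carbon C3 has a charge of -0.45 e on C3 at the reactant end of the path and a charge of -0.31 e on C3 at the transition state. The carbon C8 has a charge of -0.45 e on C8 at the reactant end of the path and a charge of -0.33 e on C8 at the transition state.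

Now we can ask how far the bonds have travelled. C3-S6 stands at 58% of its change in bond order, and C8-S6 stands at 57% of its change in bond order. C3-S6 and C8-S6 are about equally far along at the transition state. Along the path C3-S6 and C8-S6 change together, and the path runs in one stage. The two breaking bonds have made 58% of their change in bond order on average at the transition state. As for where the saddle point stands along the path, the blind forecast that the transition state would be early does not hold: the transition state is central.

That leaves the height of the climb, the other half of your question. What follows is free energy (low modes after Grimme, 1 atm) at ωB97M-V/def2-TZVP on geometries from B3LYP-D3(BJ)/def2-SVP in the gas phase wherever nothing else is named, with each barrier counted from the reactant at its lowest located minimum. The whole step carries a 3.2 kcal/mol reaction energy in free energy (low modes after Grimme, 1 atm) between the separate, relaxed molecules of the two sides at ωB97M-V/def2-TZVP//B3LYP-D3(BJ)/def2-SVP in the gas phase. For the climb itself, the calculation has a barrier in free energy (low modes after Grimme, 1 atm) above the reactant at its lowest located minimum at ωB97M-V/def2-TZVP//B3LYP-D3(BJ)/def2-SVP in the gas phase that comes to 32.8 kcal/mol. The blind forecast of 31.0 kcal/mol for the barrier in free energy (low modes after Grimme, 1 atm) above the reactant at its lowest located minimum at ωB97M-V/def2-TZVP//B3LYP-D3(BJ)/def2-SVP in the gas phase came out 1.8 kcal/mol too low, which counts as a hit.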